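`C[C@H]1[C@H](S(C)(=O)=O)[C@@H:7]2[CH:8]=[N:5][C@@:2]1(C)[N:6]=[N:3]2`

Notes to self, nitrogen loss from the bicycle. C2 carries a methyl group and stands next to a ring carbon with a second methyl group. C7 carries a hydrogen, and its ring neighbour bears the methylsulfonyl group. C2 and C7 are the two bridgeheads, joined on one side by N6 and N3 and on the other by N5 and C8.

The step as drawn: `C[C@H]1[C@H](S(C)(=O)=O)[C@@H:7]2[CH:8]=[N:5][C@@:2]1(C)[N:6]=[N:3]2>>C[C@H]1[C@H](S(C)(=O)=O)[CH:7]=[CH:8][N:5]=[C:2]1C.[N:3]#[N:6]`.

The step drawn here, read from left to right, is a retro-Diels-Alder loss of dinitrogen from the bicyclic adduct of an azine and an alkene.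

Two bonds break, C2-N6 and N3-C7. In the ring that stays, C2-N5 rises to a double bond, C7-C8 rises to a double bond, and C8-N5 drops to a single bond; in the dinitrogen that leaves, N3-N6 rises to a triple bond.

How high is the saddle point between these two structures? Does that height stay put as the kind of energy changes? And from which zero is it counted?

For these notes, the level is ωB97M-V/def2-TZVP//B3LYP-D3(BJ)/def2-SVP in the gas phase and the energies are given in electronic energy, unless something else is named; a barrier is counted from the reactant at its lowest located minimum.

Bare electronic energy comes first: the step has a barrier in electronic energy above the reactant at its lowest located minimum at ωB97M-V/def2-TZVP//B3LYP-D3(BJ)/def2-SVP in the gas phase that comes to 10.0 kcal/mol. Zero-point energy is the next term, and with it the step shows a barrier in electronic energy with zero-point energy above the reactant at its lowest located minimum at ωB97M-V/def2-TZVP//B3LYP-D3(BJ)/def2-SVP in the gas phase that comes to 8.2 kcal/mol. Enthalpy is next, with a barrier in enthalpy above the reactant at its lowest located minimum at ωB97M-V/def2-TZVP//B3LYP-D3(BJ)/def2-SVP in the gas phase that comes to 8.4 kcal/mol. Now free energy: the harmonic treatment brings a barrier in free energy (harmonic, 1 atm) above the reactant at its lowest located minimum at ωB97M-V/def2-TZVP//B3LYP-D3(BJ)/def2-SVP in the gas phase that comes to 8.0 kcal/mol. With the low modes handled after Grimme, the step has a barrier in free energy (low modes after Grimme, 1 atm) above the reactant at its lowest located minimum at ωB97M-V/def2-TZVP//B3LYP-D3(BJ)/def2-SVP in the gas phase that comes to 8.0 kcal/mol.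

The standard state is the fixed reference concentration of each dissolved species to which a free energy refers.

In that standard state, the harmonic treatment brings a barrier in free energy (harmonic, 1 M) above the reactant at its lowest located minimum at ωB97M-V/def2-TZVP//B3LYP-D3(BJ)/def2-SVP in the gas phase that comes to 8.0 kcal/mol. The treatment with Grimme's low modes brings a barrier in free energy (low modes after Grimme, 1 M) above the reactant at its lowest located minimum at ωB97M-V/def2-TZVP//B3LYP-D3(BJ)/def2-SVP in the gas phase that comes to 8.0 kcal/mol. Seen as a shift, going from electronic energy to free energy (low modes after Grimme, 1 M) at B3LYP-D3(BJ)/def2-SVP in the gas phase lowers the barrier, counted from the reactant at its lowest located minimum, by 2.0 kcal/mol.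

Where does the count start? This step starts from one molecule, so the count begins at that molecule. The minimum at the reactant end of the path is a zero of its own, and from it the step has a barrier in electronic energy above the minimum at the reactant end of the path at ωB97M-V/def2-TZVP//B3LYP-D3(BJ)/def2-SVP in the gas phase that comes to 10.0 kcal/mol.

Where does the step lead? The path closes on a reaction energy in electronic energy between the minima at the two ends of the path at B3LYP-D3(BJ)/def2-SVP in the gas phase that comes to -33.7 kcal/mol. The step delivers a reaction energy in electronic energy between the minima at the two ends of the path at ωB97M-V/def2-TZVP//B3LYP-D3(BJ)/def2-SVP in the gas phase that comes to -34.5 kcal/mol.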